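Two molecules stand on the left of this drawing, and the groups on their reacting atoms can be read off it: `[CH3:7][OH:3].C1CC([N:5]=[CH2:9])C1>>[CH2:7]=[O:3].C1CC([NH:5][CH3:9])C1`. As drawn, from left to right, this step is an uncatalysed transfer of two hydrogens from an alcohol to an imine.

The alcohol is methanol, `[CH3:7][OH:3]`. Its carbon, C7, carries O3, the hydrogen H7 and two further hydrogens that stay where they are. O3 carries H3 and has C7 as its one other partner. The alcohol therefore offers one hydrogen on carbon and one on oxygen, and these two sit on neighbouring atoms. The imine, `[CH2:9]=[N:5]C1CCC1`, has its double bond between N5 and C9. C9 is a bare methylene end: it carries two hydrogens and N5, with no carbon substituent. N5 carries no hydrogen. Its other substituent is a cyclobutyl group, joined through a ring carbon, so the nitrogen stands directly next to a four-membered carbon ring. No bond of that ring changes, and neither does the bond that joins it to N5.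

Two bonds to hydrogen break: H7-C7 on the carbon of the alcohol and O3-H3 on its oxygen. Two bonds to hydrogen form: H7-C9 on the imine carbon and H3-N5 on the imine nitrogen. The hydrogen from carbon thus ends on carbon, and the hydrogen from oxygen ends on nitrogen. C7-O3 rises to a double bond, and C9-N5 drops to a single bond. The products are formaldehyde, `C=O`, and a secondary amine, `CNC1CCC1`, whose new features are a methyl group and a hydrogen on its nitrogen.

In this class two molecules meet at the saddle point; level, geometries and harmonic frequencies: B3LYP-D3(BJ)/def2-SVP, gas phase; both barriers count from the separated molecules. Added here is the change in zero-point energy, the energy that a molecule's vibrations keep even at absolute zero. A correction of -1.2 kcal/mol leads from 17.7 kcal/mol in electronic energy to 16.5 kcal/mol with zero-point energy. 76 reactions of the class are counted: their median correction is -1.3 kcal/mol, and four of five run from -2.0 kcal/mol to -0.7 kcal/mol. Taking 1.3 kcal/mol off the electronic barrier of each of these reactions gave the one with zero-point energy to within 0.7 kcal/mol in at least four cases in five: the margin to keep. For this reaction the median correction gives 16.4 kcal/mol, the computed barrier 16.5 kcal/mol: a gap of 0.1 kcal/mol, inside the margin. B3LYP-D3(BJ)/def2-SVP puts this step's electronic barrier too low: on the same geometries ωB97M-V/def2-TZVP gives 29.3 kcal/mol.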